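A: Take the reactant as drawn, `CO[C:1](=O)[C@@:9]1(C)[CH:6]=[CH:8][C:4](N(C)C(C)=O)=[CH:2]1`. It is a five-membered carbon ring. C9 is the quaternary ring carbon: it carries a methyl group and the ester group, and C1 is the carbonyl carbon of that ester. C4 carries the amide group through its nitrogen. The ring has two double bonds, one between C6 and C8 and one between C4 and C2.

B: What lies next to C9?

A: Two ring carbons, C2 and C6, each with one hydrogen. C2 is bonded directly to C4, the carbon with the amide group. C6 is bonded to C8, and C8 is bonded to C4. The ester group has two neighbouring carbons to move to, one beside the amide-bearing carbon and one remote from it.

B: Set out the fork, then.

A: In both paths C1-C9 breaks. On the shift to the remote carbon C1-C6 forms, C9-C2 and C4-C8 rise to double bonds, and C6-C8 and C4-C2 drop to single bonds. As drawn, that path is `CO[C:1](=O)[C@@:9]1(C)[CH:6]=[CH:8][C:4](N(C)C(C)=O)=[CH:2]1>>CO[C:1](=O)[C@@H:6]1[C:9](C)=[CH:2][C:4](N(C)C(C)=O)=[CH:8]1`. On the shift towards the group C1-C2 forms, C9-C6 and C4-C8 rise to double bonds, and C2-C4 and C6-C8 drop to single bonds. That path is `CO[C:1](=O)[C@@:9]1(C)[CH:6]=[CH:8][C:4](N(C)C(C)=O)=[CH:2]1>>CO[C:1](=O)[C@H:2]1[C:9](C)=[CH:6][CH:8]=[C:4]1N(C)C(C)=O`.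

B: What should one expect from the structures alone?

A: The forecaster reasoned that the ester group would draw electron density from the ring as it moved. It reasoned that the ring carbons would act as a pentadienyl chain, short of electrons at its two ends and at its central carbon. The forecaster reasoned that C4 would be that central carbon on the shift to the remote carbon, and that the nitrogen on C4 would donate into the deficit. It expected C4 to be an in-between carbon on the shift towards the group, where donation would do nothing useful and the nitrogen would still withdraw. It also expected that the ester group would be pushed against the amide group on that path. The forecaster expected that the shift to the remote carbon would have the lower barrier, and it guessed a size for the gap. What follows is electronic energy at ωB97M-V/def2-TZVP on geometries from B3LYP-D3(BJ)/def2-SVP in the gas phase wherever nothing else is named, with each barrier counted from the reactant at its lowest located minimum. Turning to the two barriers, the blind forecast that the shift to the remote carbon path would have the lower barrier holds: the barrier in electronic energy above the reactant at its lowest located minimum at ωB97M-V/def2-TZVP//B3LYP-D3(BJ)/def2-SVP in the gas phase on the shift towards the group path, 31.0 kcal/mol, is higher than that on the shift to the remote carbon path, 29.9 kcal/mol. The blind forecast of 4.0 kcal/mol for the gap by which the shift to the remote carbon path would lie below the other, both barriers taken in electronic energy above the reactant at its lowest located minimum at ωB97M-V/def2-TZVP//B3LYP-D3(BJ)/def2-SVP in the gas phase, came out 2.9 kcal/mol too large.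

B: Where does that leave the pair?

A: The barrier in electronic energy above the reactant at its lowest located minimum at ωB97M-V/def2-TZVP//B3LYP-D3(BJ)/def2-SVP in the gas phase of the shift to the remote carbon path lies 1.1 kcal/mol below that of the shift towards the group path. The shift to the remote carbon path is favoured over the shift towards the group path, of the paths computed.

B: And with the method that gave the geometries?

A: The barrier in electronic energy above the reactant at its lowest located minimum at B3LYP-D3(BJ)/def2-SVP in the gas phase on the shift towards the group path, 27.9 kcal/mol, and that on the shift to the remote carbon path, 27.2 kcal/mol, are about the same.

B: The two products carry the ester group on different carbons. How do their reaction energies compare?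

A: The reaction energy in electronic energy between the separate, relaxed molecules of the two sides at ωB97M-V/def2-TZVP//B3LYP-D3(BJ)/def2-SVP in the gas phase on the shift towards the group path, -5.8 kcal/mol, is lower than that on the shift to the remote carbon path, -2.9 kcal/mol.

B: What do the transition states look like?

A: The bond orders are of Wiberg's kind, in the IAO basis and the charges are IAO charges, at B3LYP-D3(BJ)/def2-SVP. The transition state is central in both paths. For the shift to the remote carbon, C1-C6 at the transition state of the shift to the remote carbon path, 1.91 Å, and C1-C9, 1.91 Å, are about the same. The other saddle point has lengths of 1.81 Å for C1-C2 and 1.84 Å for C1-C9 at the transition state of the shift towards the group path, and C1-C2 and C1-C9 are about equally far along at the transition state of the shift towards the group path.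

B: What does the carbon that gives up the ester group carry at these saddle points?

A: The charge on C9 at the transition state of the shift towards the group path, 0.01 e, and that at the transition state of the shift to the remote carbon path, 0.02 e, are about the same. For the bond that breaks on both paths, C1-C9 at the transition state of the shift to the remote carbon path, 1.91 Å, is longer than that bond at the transition state of the shift towards the group path, 1.84 Å.

B: Does the barrier in this pair go along with the C1-C9 distance at the transition state?

A: In this pair the lower barrier in electronic energy above the reactant at its lowest located minimum at ωB97M-V/def2-TZVP//B3LYP-D3(BJ)/def2-SVP in the gas phase goes with the longer C1-C9 distance at the transition state.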